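I read the drawing before anything else. The methyl member is `C[C:7](=[CH2:6])[C:9](C)=[N+:3]=[N-:4]>>C[C:7]1=[C:9](C)[N:3]=[N:4][CH2:6]1`. The 4-fluorophenyl member is `C[C:7](=[CH2:6])[C:9](c1ccc(F)cc1)=[N+:3]=[N-:4]>>C[C:7]1=[C:9](c2ccc(F)cc2)[N:3]=[N:4][CH2:6]1`. Both chains run C6, C7, C9, N3, N4. C6 is a methylene end, and N4 is the terminal nitrogen of the diazo group. C7 carries a methyl group in both members. C9 is the diazo carbon, and it carries the group that varies. The one bond that forms is C6-N4. C9 stands in the middle of the chain, at neither end of that bond. In the drawn product C7-C9 rises to a double bond, and C6-C7 and C9-N3 each drop to a single bond. The drawn product ring has five atoms. That is my frame.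

Now the forecaster's reading of the change. The forecaster pictured negative charge on the diazo carbon. The forecaster reasoned that an aryl ring on C9 would spread that charge into its pi system. It thought the fluorine would add a little further withdrawal. It expected the methyl group to offer no pi system and to leave the reactant higher in energy. The forecaster argued that conjugation with the aryl ring would weaken along the path. It reasoned that the aryl ring would stabilise the start more than the transition state. It concluded that the methyl member would have the lower barrier. It also guessed a size for the gap between the two.

Energies are given in electronic energy at ωB97M-V/def2-TZVP//B3LYP-D3(BJ)/def2-SVP in the gas phase, unless something else is named, and a barrier is counted from the reactant at its lowest located minimum. The blind forecast that the methyl member would have the lower barrier does not hold: the barrier in electronic energy above the reactant at its lowest located minimum at ωB97M-V/def2-TZVP//B3LYP-D3(BJ)/def2-SVP in the gas phase for the 4-fluorophenyl member, 24.7 kcal/mol, is lower than that for the methyl member, 26.0 kcal/mol. As for the size of the gap, the blind forecast of 2.5 kcal/mol for the gap by which the methyl member would lie below the other, both barriers taken in electronic energy above the reactant at its lowest located minimum at ωB97M-V/def2-TZVP//B3LYP-D3(BJ)/def2-SVP in the gas phase, came out 3.8 kcal/mol too large. From member to member, the barrier in electronic energy above the reactant at its lowest located minimum at ωB97M-V/def2-TZVP//B3LYP-D3(BJ)/def2-SVP in the gas phase of the 4-fluorophenyl member lies 1.3 kcal/mol below that of the methyl member.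

I go to each transition state now. One bond forms there, C6-N4, and I stay with it. Bond orders are Wiberg bond orders in the IAO basis, at B3LYP-D3(BJ)/def2-SVP. At the new bond, the share of its change in bond order that C6-N4 has made at the transition state of the methyl member, 38%, and that at the transition state of the 4-fluorophenyl member, 37%, are about the same. For the position on the path, the transition state is early in both members.

Where does the step end? I look at the two rings against their open chains: the reaction energy in electronic energy between the separate, relaxed molecules of the two sides at ωB97M-V/def2-TZVP//B3LYP-D3(BJ)/def2-SVP in the gas phase for the methyl member, -16.3 kcal/mol, and that for the 4-fluorophenyl member, -16.8 kcal/mol, are about the same. Then I check the pair of barriers once again: the barrier in electronic energy above the reactant at its lowest located minimum at B3LYP-D3(BJ)/def2-SVP in the gas phase for the methyl member, 25.7 kcal/mol, is higher than that for the 4-fluorophenyl member, 23.8 kcal/mol.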